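How does this aryl-substituted ring take up acetylene, and how high is the climb?

Let us start with the drawing: `N#Cc1cccc(-[c:8]2[n:2][n:7][cH:3][n:6][n:10]2)c1.[CH:4]#[CH:9]>>N#Cc1cccc([C@@:8]23[N:2]=[N:7][C@@H:3]([N:6]=[N:10]2)[CH:9]=[CH:4]3)c1`. The ring of `N#Cc1cccc(-[c:8]2[n:2][n:7][cH:3][n:6][n:10]2)c1` is six-membered, with four nitrogens and two carbons. C8 carries the cyanophenyl group and has N2 and N10 as its ring neighbours. C3 carries only a hydrogen and has N7 and N6 beside it. The cyano group sits meta on the aryl ring. C4 and C9 of `[CH:4]#[CH:9]` each carry one hydrogen and nothing else. Two new bonds form, C8-C4 and C3-C9. In the drawing, N2-N7 and N10-N6 each rise to a double bond, while C8-N2, C8-N10, N6-C3 and N7-C3 each drop to a single bond. C4-C9 goes from a triple bond to a double bond.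

The step drawn here, read from left to right, is a Diels-Alder reaction of an azine with an alkyne.

What could be expected from these structures alone? The forecaster reasoned that both new bonds would form in a single transition state with no intermediate. It thought C3 would be the more open and more electrophilic carbon. It reasoned that the cyanophenyl group on C8 would conjugate with the ring and get in the way of the incoming alkyne carbon. The forecaster concluded that C3-C9 would change before C8-C4. The forecaster judged that the step would be clearly exothermic, and that this would make the transition state early. The forecaster argued that acetylene would be an unactivated partner with a weaker interaction, but that the strongly electron-poor ring would offset this.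

Now to the calculation. The setting, unless another is named: electronic energy, B3LYP-D3(BJ)/def2-SVP, the gas phase, with a barrier measured from the complex of the two partners. The bond orders are of Wiberg's kind, in the IAO basis and the charges are IAO charges.

For C8-C4 and C3-C9 on the way up, the point at 25% of the stretch of the path in which the bonds change has an electronic energy at B3LYP-D3(BJ)/def2-SVP in the gas phase of 14.9 kcal/mol above the complex of the two partners, with 2.41 Å for C8-C4 (bond order 0.13), 2.31 Å for C3-C9 (0.16).

Where does the transition state lie? 43% of the stretch of the path in which the bonds change lies before the transition state. The blind forecast that the transition state would be early holds: judged by how far the bond changes have come at the transition state, 32% on average (under 40% early, over 60% late), the transition state is early; the per cent of the stretch says where it lies on the way, which is another measure.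

How high is the climb there? The calculation gives a barrier of 20.9 kcal/mol at ωB97M-V/def2-TZVP//B3LYP-D3(BJ)/def2-SVP in the gas phase, in electronic energy, above the complex of the two partners. The path's own barrier is a barrier of 18.8 kcal/mol at B3LYP-D3(BJ)/def2-SVP in the gas phase, in electronic energy, above the complex of the two partners. The blind forecast of 22.0 kcal/mol for the barrier in electronic energy above the complex of the two partners at B3LYP-D3(BJ)/def2-SVP in the gas phase proved 3.2 kcal/mol too high.

On the shape of the path, the blind forecast that the path would run in one stage holds: the path has a single stage.

For the two new bonds, C3-C9 is half changed at 52% of the stretch of the path in which the bonds change, and C8-C4 is half changed at 59% of that stretch. As for the sequence, the blind forecast that C3-C9 would change before C8-C4 along the path has the numbers leaning for it: they put C3-C9 ahead, though not by enough on every measure for a firm call.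

Now C8-C4 and C3-C9 again: the point at 74% of the stretch of the path in which the bonds change has an electronic energy at B3LYP-D3(BJ)/def2-SVP in the gas phase of 2.3 kcal/mol below the complex of the two partners, with 1.91 Å for C8-C4 (bond order 0.71), 1.73 Å for C3-C9 (0.82).

The path goes on beyond the point at 74% of that stretch: the energy there is still 30.6 kcal/mol above the minimum at the product end of the path. Overall, the step has a -32.9 kcal/mol reaction energy at B3LYP-D3(BJ)/def2-SVP in the gas phase, in electronic energy, between the minima at the two ends of the path.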